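Which groups sit at the reacting atoms of `O=c1o[cH:6][c:9](C(F)(F)F)[cH:5][cH:3]1.COB(OC)[C:8]#[CH:7]>>COB(OC)[C:8]1=[CH:7][C@@H:3]2C(=O)O[C@H:6]1[C:9](C(F)(F)F)=[CH:5]2`? In the ring, C3 stands next to the carbonyl carbon and C6 next to the ring oxygen. C9, the neighbour of C6, carries the trifluoromethyl group. On the alkyne, C8 carries the dimethoxyboryl group and C7 a hydrogen.

What has to change? C3-C7 forms and C6-C8 forms. C5-C9 rises to a double bond. C3-C5 drops to a single bond, C9-C6 drops to a single bond, and C7-C8 drops from a triple to a double bond.

The step drawn here, read from left to right, is a Diels-Alder reaction of a 2-pyrone with an alkyne.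

What might such a step cost, and what might it release? The forecaster reasoned that the ring should give up some stabilization as it bends into a bridged bicycle, and that this should raise the barrier. It reasoned that both partners were electron-poor, so the frontier orbitals should match only moderately. The forecaster expected the new sigma bonds to make the step favorable. It reasoned that lost ring conjugation and the cost of the bridge should eat into that gain.

So how high is the barrier? Barriers are counted from the separated molecules; unless something else is named they are given in electronic energy, in the gas phase, at ωB97M-V/def2-TZVP//B3LYP-D3(BJ)/def2-SVP. The calculation arrives at a barrier of 19.8 kcal/mol in electronic energy above the separated molecules at ωB97M-V/def2-TZVP//B3LYP-D3(BJ)/def2-SVP in the gas phase. The blind forecast of 26.0 kcal/mol for the barrier in electronic energy above the separated molecules at ωB97M-V/def2-TZVP//B3LYP-D3(BJ)/def2-SVP in the gas phase came out 6.2 kcal/mol too high.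

Does that number depend on the level of theory? The barrier in electronic energy above the separated molecules in the gas phase, always with the saddle point and the minima on both sides as optimised at B3LYP-D3(BJ)/def2-SVP, comes to 14.3 kcal/mol at B3LYP-D3(BJ)/def2-SVP, 16.4 kcal/mol at M06-2X/6-31G(d), 20.6 kcal/mol at ωB97X-D/6-311+G(d,p) and 19.8 kcal/mol at ωB97M-V/def2-TZVP.

How far does each of the other levels move the barrier from the one that built the geometries? In electronic energy in the gas phase, the change from B3LYP-D3(BJ)/def2-SVP to M06-2X/6-31G(d)//B3LYP-D3(BJ)/def2-SVP raises the barrier, counted from the separated molecules, by 2.1 kcal/mol. In electronic energy in the gas phase, the change from B3LYP-D3(BJ)/def2-SVP to ωB97X-D/6-311+G(d,p)//B3LYP-D3(BJ)/def2-SVP raises the barrier, counted from the separated molecules, by 6.3 kcal/mol.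

Where does the step lead? The path has a reaction energy of -29.4 kcal/mol in electronic energy between the minima at the two ends of the path at ωB97M-V/def2-TZVP//B3LYP-D3(BJ)/def2-SVP in the gas phase. Beside it stands a reaction energy of -25.1 kcal/mol in electronic energy between the minima at the two ends of the path at B3LYP-D3(BJ)/def2-SVP in the gas phase. The two sides show a reaction energy of -36.5 kcal/mol in electronic energy between the separate, relaxed molecules of the two sides at ωB97M-V/def2-TZVP//B3LYP-D3(BJ)/def2-SVP in the gas phase. The blind forecast of -20.0 kcal/mol for the reaction energy in electronic energy between the separate, relaxed molecules of the two sides at ωB97M-V/def2-TZVP//B3LYP-D3(BJ)/def2-SVP in the gas phase came out 16.5 kcal/mol too high.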